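What can be read off the drawing before any energy is asked for? The diene `CC[c:6]1[cH:9][cH:7][cH:4]o1` is a five-membered ring with one oxygen. Its carbon C6 bears an ethyl group and sits next to the oxygen. C4, on the other side of the oxygen, bears only a hydrogen. The partner `[CH2:8]=[C:5](C#N)C#N` has two cyano groups on C5 and a bare methylene end at C8. In the product `CC[C@:6]12[CH:9]=[CH:7][C@H:4]([CH2:8][C:5]1(C#N)C#N)O2` two new bonds stand: C6-C5 forms and C4-C8 forms. C9-C7 rises to a double bond, while C6-C9, C7-C4 and C5-C8 each drop to a single bond. The reacting atoms make a ring of six atoms at the saddle point.

How high should the climb be? The forecaster reasoned that the two cyano groups would pull electron density from the double bond and keep the barrier down. It reasoned that the ethyl group on C6 next to the carbon with the cyano groups would add some cost. The forecaster argued that the two new single bonds should be partly paid for by what the furan ring gives up and by the bridged frame of the adduct, so that the reaction would release energy only in moderation.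

A number needs its convention. Throughout, energies are given in electronic energy at ωB97M-V/def2-TZVP//B3LYP-D3(BJ)/def2-SVP in the gas phase, unless something else is named, and a barrier is counted from the separated molecules. With that fixed, the saddle point stands at a 6.5 kcal/mol barrier in electronic energy above the separated molecules at ωB97M-V/def2-TZVP//B3LYP-D3(BJ)/def2-SVP in the gas phase. On the height of the climb, the blind forecast of 14.0 kcal/mol for the barrier in electronic energy above the separated molecules at ωB97M-V/def2-TZVP//B3LYP-D3(BJ)/def2-SVP in the gas phase lies 7.5 kcal/mol over the calculated value. The two sides of the reaction are separated by a reaction energy of -15.9 kcal/mol in electronic energy between the separate, relaxed molecules of the two sides at ωB97M-V/def2-TZVP//B3LYP-D3(BJ)/def2-SVP in the gas phase. The blind forecast of -12.0 kcal/mol for the reaction energy in electronic energy between the separate, relaxed molecules of the two sides at ωB97M-V/def2-TZVP//B3LYP-D3(BJ)/def2-SVP in the gas phase lies 3.9 kcal/mol over the calculated value.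

Is that the only barrier one may quote for this saddle point? What does the vibrational ground state add? In the calculation, going from electronic energy to electronic energy with zero-point energy at B3LYP-D3(BJ)/def2-SVP in the gas phase raises the barrier, counted from the separated molecules, by 1.4 kcal/mol. With thermal terms included, going from electronic energy to enthalpy at B3LYP-D3(BJ)/def2-SVP in the gas phase moves the barrier, counted from the separated molecules, by 0.9 kcal/mol, which counts as about the same. The free energy of activation is the free energy of the saddle point minus that of the starting molecules, at a chosen temperature and standard state. For that kind, going from electronic energy to free energy (harmonic, 1 atm) at B3LYP-D3(BJ)/def2-SVP in the gas phase raises the barrier, counted from the separated molecules, by 14.2 kcal/mol. Which treatment of the low modes was taken has to be known too: going from electronic energy to free energy (low modes after Grimme, 1 atm) at B3LYP-D3(BJ)/def2-SVP in the gas phase raises the barrier, counted from the separated molecules, by 14.9 kcal/mol. The standard state is the next thing to ask about, and with it the computed result is an 18.9 kcal/mol barrier in free energy (harmonic, 1 M) above the separated molecules at ωB97M-V/def2-TZVP//B3LYP-D3(BJ)/def2-SVP in the gas phase.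

What remains is the method applied to the same geometries. Side by side, the barrier in electronic energy above the separated molecules in the gas phase, always with the saddle point and the minima on both sides as optimised at B3LYP-D3(BJ)/def2-SVP, comes to 1.0 kcal/mol at B3LYP-D3(BJ)/def2-SVP, 3.1 kcal/mol at M06-2X/6-31G(d), 5.9 kcal/mol at M06-2X/def2-TZVP, 0.0 kcal/mol at PBE0-D3(BJ)/def2-TZVP and 6.5 kcal/mol at ωB97M-V/def2-TZVP. Against the geometry's own method, going from B3LYP-D3(BJ)/def2-SVP to M06-2X/6-31G(d)//B3LYP-D3(BJ)/def2-SVP, in electronic energy in the gas phase, raises the barrier, counted from the separated molecules, by 2.1 kcal/mol. With the other basis, going from B3LYP-D3(BJ)/def2-SVP to M06-2X/def2-TZVP//B3LYP-D3(BJ)/def2-SVP, in electronic energy in the gas phase, raises the barrier, counted from the separated molecules, by 4.9 kcal/mol.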